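Notes to self, groups first, straight off the drawing: `C[C@:1]1(c2c(F)c(F)c(F)c(F)c2F)[CH2:2][C:8](=O)[O:4]1>>C[C:1](c1c(F)c(F)c(F)c(F)c1F)=[CH2:2].O=[C:8]=[O:4]`.

The step drawn here, read from left to right, is a loss of carbon dioxide from a beta-lactone ([2+2] cycloreversion to an alkene).

The left side is one molecule, `C[C@:1]1(c2c(F)c(F)c(F)c(F)c2F)[CH2:2][C:8](=O)[O:4]1`, with a four-membered ring of three carbons and one oxygen. C1 is the ring carbon with a methyl group and a pentafluorophenyl group on it, and it bears a stereo mark in the drawing. That aryl ring has fluorine at all five of its free positions, including the two flanking the carbon bonded to C1. C2 is a methylene group with two hydrogens, bonded to C8. C8 is the carbonyl carbon of the lactone, its carbonyl oxygen standing outside the ring. O4 is the ring oxygen, singly bonded to C8 and to C1.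

The right side is two molecules. `[CH2:2]=[C:1](C)c1c(F)c(F)c(F)c(F)c1F` is the alkene, with C2 as its methylene end, and `O=[C:8]=[O:4]` is carbon dioxide, where C8 holds O4 and the old carbonyl oxygen. C1 has its stereo mark gone on this side. Neither side carries a formal charge.

Two bonds break, C2-C8 and C1-O4. The product side has no bond between atoms that stood unbonded on the left. C1-C2 rises to a double bond in the alkene. O4-C8 rises to a double bond in carbon dioxide.

Each reaction energy is the difference between the separate, relaxed molecules of the two sides: what the product side has, less what the reactant side has; energies, geometries and harmonic frequencies alike come from B3LYP-D3(BJ)/def2-SVP, gas phase; throughout this class one molecule becomes two. The electronic reaction energy of this step, -10.5 kcal/mol, becomes -13.2 kcal/mol with zero-point energy: the correction amounts to -2.7 kcal/mol. Every vibration keeps some energy even at absolute zero, its zero-point energy; one molecule ends as two, so some vibrations have turned into free motion, and the product side holds less zero-point energy. Across all classes, over 8,144 computed steps in which one molecule becomes two (none larger than 24 non-hydrogen atoms), the median of the corrections is -3.8 kcal/mol and four in five fall between -5.0 kcal/mol and -2.4 kcal/mol; a step of an unknown class can go by this: take 3.8 kcal/mol off its electronic reaction energy, give or take 1.4 kcal/mol. Narrowed to this class (172 counted steps) the median correction is -2.6 kcal/mol and four in five fall between -3.2 kcal/mol and -2.3 kcal/mol; this step lies inside that range. To estimate the reaction energy with zero-point energy of a further step of this class, take 2.6 kcal/mol off its electronic reaction energy and allow 0.6 kcal/mol, that range's farthest reach from its median; it is the correction's spread that the margin measures: how accurate the reaction energy is at this level is another matter. For this step the count of molecules alone leads to -14.3 kcal/mol, the calculation to -13.2 kcal/mol: a gap of 1.1 kcal/mol, inside the count's margin of 1.4 kcal/mol. With the class's median instead, -10.5 kcal/mol less 2.6 kcal/mol makes -13.1 kcal/mol, 0.1 kcal/mol away from the computed -13.2 kcal/mol, inside the class's margin of 0.6 kcal/mol; on this step the class's rule is the closer of the two.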